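`CC1(C)C[C@H:3]2[N:9]=[N:7][C@@H:6]1[CH:2]=[N:1]2>>CC1(C)C[CH:3]=[N:1][CH:2]=[CH:6]1.[N:7]#[N:9]`

`CO[C@@]1(C)C[C@H:3]2[N:9]=[N:7][C@@H:6]1[CH:2]=[N:1]2>>CO[C@@]1(C)C[CH:3]=[N:1][CH:2]=[CH:6]1.[N:7]#[N:9]`

The pair shown is made of two reactions of a single class: each time, from left to right as drawn, a retro-Diels-Alder loss of dinitrogen from the bridged adduct of an azine and an alkene or allene.

The methyl member and the methoxy member share one set of reacting atoms, C2, C3, C6, N1, N7 and N9, and one change of bonds among them. On the left-hand side of each stands one bicyclic molecule. Its bridgehead carbons, C3 and C6, are linked by three bridges of two atoms each: N9 and N7, joined by a double bond; N1 and C2, also joined by a double bond; and a methylene carbon bonded to a quaternary carbon. On the right-hand side of each stand two molecules: a six-membered ring that holds N1, and dinitrogen, made of N7 and N9. C6-N7 and N9-C3 break. C6-C2 rises to a double bond, C3-N1 rises to a double bond, N1-C2 drops to a single bond and N7-N9 rises to a triple bond. The changed group stands on the quaternary carbon, where the methyl member carries a second methyl group and the methoxy member a methoxy group. On each side of the reactions, this carbon is bonded directly to C6, and the methylene carbon separates it from C3.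

One definition serves both members: right-hand side less left-hand side, taken between the separate, relaxed molecules of the two sides; lower means further towards the negative; at 1.0 kcal/mol or less apart, two reaction energies are too close to call; the four reaction energies are electronic energies, computed at B3LYP-D3(BJ)/def2-SVP; the same structures, those optimised in the gas phase, are used in both media.

In the gas phase the methyl member shows a reaction energy of -30.6 kcal/mol, the methoxy member one of -32.1 kcal/mol: a difference of 1.5 kcal/mol, and the methoxy member lies lower.

The methyl member's reaction energy in a conductor-like polarizable continuum model of toluene amounts to -29.1 kcal/mol, the methoxy member's to -30.6 kcal/mol, so that the methoxy member lies 1.5 kcal/mol lower.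

The methoxy member's reaction energy less the methyl member's equals the energy of an exchange on paper, in which the methoxy member's reaction runs forwards and the methyl member's backwards.

The step from the gas phase to the conductor-like model of toluene changes the reaction energy of the methyl member by +1.5 kcal/mol and that of the methoxy member by +1.5 kcal/mol; the difference is -1.5 kcal/mol both times: unchanged to the tenth.

In this class, where 416 pairs of 385 reactions are counted, a pair's difference changes by a median of 0.2 kcal/mol, against 1.3 kcal/mol for a reaction energy alone, both as sizes; in eight pairs out of ten the change is 0.4 kcal/mol or less; a lower member can be named in the gas phase in 191 pairs: in the conductor-like model of toluene the same member is lower in 179, the other in none, and the call is too close in 12; this pair is one of the pairs counted for the class.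

For one more pair from the class, the difference in the gas phase serves as the estimate in the conductor-like model of toluene, to within 0.4 kcal/mol eight times out of ten; the ranking is kept in 179 of 191 ranked pairs; single reaction energies are shifted at least twice as much, 1.3 kcal/mol against 0.2 kcal/mol in the median; the accuracy of the continuum model is not what these counts test.

In this pair the difference is the same to the tenth at both settings, within the rule's 0.4 kcal/mol; and the methoxy member keeps the lower reaction energy from the gas phase to the conductor-like model of toluene.

How often such an estimate holds was counted on some computed cases of the class; for further cases it may hold less often.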